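Student: How close can somebody come to the transition state of this rearrangement with nothing but the drawn structures?

A forecaster had just that to work with: the reactant `Clc1ccccc1/[CH:2]=[CH:6]/[CH2:3][O:9][C:1]#[N:8]`, the product `Clc1ccccc1[C@H:2]([N:8]=[C:1]=[O:9])[CH:6]=[CH2:3]`, the list of bonds that change and the level asked for. It had no geometry, no energy and no bond order. The drawing says this. An oxygen O9 links the methylene carbon C3 to the cyano carbon C1, and C3 is joined through C6 to C2, which bears the chlorophenyl ring. In the product N8 sits on C2, so N8-C2 forms and O9-C3 breaks. The reacting atoms O9, C1, N8, C2, C6 and C3 close a ring of six atoms at the transition state.

The forecaster reasoned that the isocyanate would be much the more stable side and that the step should release a good deal of energy. From this it expected a transition state on the reactant side. The forecaster thought that the aryl ring would give up its conjugation with the alkene as C2 takes the nitrogen, and that this should add somewhat to the barrier and keep the new bond long. It also expected the same ring to support positive character at C2 while the oxygen leaves, so cleavage at C3 should be the more advanced change. The forecaster assumed that rearrangements of this kind would go readily near room temperature, and it guessed the barrier from that.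

Now the optimised saddle point, beginning with the bond that is given up. It has O9-C3 at 2.08 Å at the transition state, against O9-C3 at 1.48 Å at the reactant end of the path. The blind forecast of 1.95 Å for O9-C3 at the transition state was 0.13 Å too short, which counts as a hit. The new bond comes next: the same structure shows N8-C2 at 2.51 Å, and the path ends with N8-C2 at 1.45 Å at the product end of the path. On that distance, the blind forecast of 2.15 Å for N8-C2 at the transition state was 0.36 Å too short.

How far have the two bonds come? A word on definitions: charges are IAO charges and bond orders are Wiberg bond orders in the IAO basis, at B3LYP-D3(BJ)/def2-SVP. By that measure O9-C3 has made 64% of its change in bond order at the transition state, while N8-C2 has made 15% of its change in bond order. The two forming and breaking bonds have made 39% of their change in bond order on average. The blind forecast that the transition state would be early holds: the saddle point is early.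

That leaves the energies, and here energies are given in electronic energy at ωB97X-D/def2-TZVP//B3LYP-D3(BJ)/def2-SVP in the gas phase, unless something else is named, and a barrier is counted from the reactant at its lowest located minimum. The product side lies at a reaction energy of -25.7 kcal/mol in electronic energy between the separate, relaxed molecules of the two sides at ωB97X-D/def2-TZVP//B3LYP-D3(BJ)/def2-SVP in the gas phase. For the climb the calculation finds a barrier in electronic energy above the reactant at its lowest located minimum at ωB97X-D/def2-TZVP//B3LYP-D3(BJ)/def2-SVP in the gas phase that comes to 18.3 kcal/mol. As to the height, the blind forecast of 22.0 kcal/mol for the barrier in electronic energy above the reactant at its lowest located minimum at ωB97X-D/def2-TZVP//B3LYP-D3(BJ)/def2-SVP in the gas phase was 3.7 kcal/mol too high.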